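The forecaster could see the two drawn reactants, the drawn product and the list of bonds that change; it could see no energy, no length and no bond order. The reaction is `C#[C:5][C:3](N)=O.C/[CH:2]=[CH:9]\N>>C#[C:5][CH:2](C)[CH:9](N)[C:3](N)=O`. In the naming used below, partner A is `C#[C:5][C:3](N)=O`, which bears C3 and C5, and partner B is `C/[CH:2]=[CH:9]\N`, which bears C2 and C9. Read from the drawings, C3 is the carbonyl carbon of the amide group and C5 is the alkyne carbon joined to it. C2 carries the methyl group and C9 the amino group of the alkene. In the product C2-C5 is a new bond, C9-C3 is a new bond, and C3-C5 is lost, so the two alkene carbons end up standing between the alkyne and the amide group. The reacting atoms C2, C9, C3 and C5 form a ring of four atoms at the transition state.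

From these structures the forecaster pictured an attack by C2 on C5 coupled to a shift of the amide carbon from C5 to C9. The forecaster reasoned that the amino group on C9 would push electron density toward C2. It reasoned that C3 would arrive at C9 only once the link between C2 and C5 had grown, so C9-C3 should still be long at the saddle point. The forecaster thought that C3-C5 would be clearly stretched though still unbroken there. A four-centred migration in a neutral molecule without a medium was expected to be costly, because the migrating carbon would have to bridge two carbons while the alkyne carbon rehybridises. The forecaster judged that the forming and breaking bonds would stand roughly midway, so it guessed a central transition state.

The geometry comes next. The optimised saddle point has C9-C3 at 1.68 Å at the transition state, against C9-C3 at 1.55 Å at the product end of the path. On this distance, the blind forecast of 2.25 Å for C9-C3 at the transition state is 0.57 Å longer than the calculated value. The bond that must give way is found with C3-C5 at 1.63 Å, while the path starts with C3-C5 at 1.47 Å at the reactant end of the path. The blind forecast of 1.95 Å for C3-C5 at the transition state is 0.32 Å longer than the calculated value. The other forming bond of the ring appears in a comparison: C2-C5 at the transition state, 2.03 Å, is longer than C9-C3, 1.68 Å.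

How far each bond has come is a matter of bond orders, and here charges are IAO charges and bond orders are Wiberg bond orders in the IAO basis. In these terms C9-C3 has covered 78% of the way to its product bond order at the transition state, and C2-C5 has covered 33% of the way to its product bond order. The forecaster's guess that C2-C5 would form ahead of C9-C3 does not hold. For the breaking bond, C3-C5 has covered 25% of the way to its product bond order. Over the set, on average the three forming and breaking bonds stand at 46% of their change in bond order. Concerning the position of the saddle point, the blind forecast that the transition state would be central holds: the transition state is central. Charge moves between the molecules as well: partner B has given up 0.33 e of charge at the transition state.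

The questions of energy remain, and a convention is needed for them: unless something else is named, an energy here is an electronic energy at B3LYP-D3(BJ)/def2-SVP in the gas phase, and a barrier is counted from the separated molecules. The frontier orbitals give the pairing, since the gap from the HOMO of partner B to the LUMO of partner A, 4.3 eV, is smaller than the gap from the HOMO of partner A to the LUMO of partner B, 8.6 eV. Bringing each molecule into its shape at the saddle point has a cost, and the electronic distortion energy of partner B at B3LYP-D3(BJ)/def2-SVP in the gas phase, 29.2 kcal/mol, is smaller than that of partner A, 55.3 kcal/mol. Against these costs stands an electronic interaction energy of -15.2 kcal/mol between the two distorted partners at the transition state at B3LYP-D3(BJ)/def2-SVP in the gas phase. The calculation arrives at a barrier of 69.4 kcal/mol in electronic energy above the separated molecules at B3LYP-D3(BJ)/def2-SVP in the gas phase. As to that height, the blind forecast of 40.0 kcal/mol for the barrier in electronic energy above the separated molecules at B3LYP-D3(BJ)/def2-SVP in the gas phase lies 29.4 kcal/mol under the calculated value.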